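Student: How does `C[N:1]([N:7]=O)[N:6](C)[CH3:5]>>C/[N:1]=[N:6]/C.O=[N:7][CH3:5]` run, bond by bond?

Tutor: Begin with the ring of four atoms in which the bonds change: C5, N6, N1 and N7, the ring that the reacting atoms form at the transition state. To see where it comes from, read the reactant `C[N:6]([CH3:5])[N:1](C)[N:7]=O` through its labels. N1 carries a methyl group and is bonded to two further nitrogens, N6 and N7. N7 carries the oxygen through a double bond. N6 carries two methyl groups, and the carbon of one of them is C5. So C5 is joined to N6, N6 to N1 and N1 to N7, a chain of four atoms, and the open gap lies between N7 and C5.

Now turn to the two products. One is `C/[N:1]=[N:6]/C`, in which N1 and N6 are linked by a double bond and each of these nitrogens has one methyl group. The other is `[CH3:5][N:7]=O`, in which C5 is bonded to N7 and N7 still carries the oxygen. Setting the two sides against each other gives the list of changes. C5-N7 forms. C5-N6 breaks and N1-N7 breaks. N1-N6 rises to a double bond. Put in words, the methyl group around C5 changes nitrogen, and one molecule becomes two.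

The drawings leave several things open, and those are what we should ask. Where on the path does the transition state lie? Do the bonds change together or one after the other? How high is the barrier, and how do the two ends of the path compare in energy?

To follow the path we need two conventions: energies are given in electronic energy at B3LYP-D3(BJ)/def2-SVP in the gas phase, unless something else is named, and a barrier is counted from the minimum at the reactant end of the path, and the bond orders are of Wiberg's kind, in the IAO basis. Positions are counted within the stretch in which the bonds change, which is one part of the whole path.

The atom to watch is C5, with its distance to N6 and its distance to N7, and beside it the pair N1 and N7. In the calculation, 50% into the stretch of the path in which the bonds change, the electronic energy at B3LYP-D3(BJ)/def2-SVP in the gas phase stands at 71.7 kcal/mol above the minimum at the reactant end of the path; C5-N7 is 2.20 Å long (bond order 0.32), C5-N6 is 2.12 Å long (0.46), N1-N7 is 1.78 Å long (0.57).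

Next look for the top of the climb. The transition state comes at 54% of the stretch of the path in which the bonds change. The calculation gives a barrier of 72.4 kcal/mol in electronic energy above the minimum at the reactant end of the path at B3LYP-D3(BJ)/def2-SVP in the gas phase. Beside it stands a barrier of 76.2 kcal/mol in electronic energy above the minimum at the reactant end of the path at ωB97M-V/def2-TZVP//B3LYP-D3(BJ)/def2-SVP in the gas phase.

Where does that put the transition state in terms of the bonds? Judged by how far the bond changes have come, the transition state is central. Now turn to the two bonds at C5. At the transition state, C5-N7 is less advanced than C5-N6.

And your question of bond by bond: do they change together or one after the other? Along the path the bonds change in one stage. Each changing bond also has its own mark on the path: C5-N7 is half changed at 60% of the stretch of the path in which the bonds change, C5-N6 is half changed at 48% of that stretch, and N1-N7 is half changed at 45% of that stretch.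

Go on past the top and look at the same three bonds once more. On the computed path, 99% into the stretch of the path in which the bonds change, the electronic energy at B3LYP-D3(BJ)/def2-SVP in the gas phase stands at 39.3 kcal/mol above the minimum at the reactant end of the path; C5-N7 is 1.56 Å long (bond order 0.94), C5-N6 is 2.63 Å long (0.02), N1-N7 is 2.23 Å long (0.11). At 99% of that stretch the path is not yet at its end: the energy there lies 17.6 kcal/mol above the minimum at the product end of the path. The step comes out with a 21.7 kcal/mol reaction energy in electronic energy between the minima at the two ends of the path at B3LYP-D3(BJ)/def2-SVP in the gas phase.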